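Start with the groups on the reacting atoms, and read them off the drawing: `NC(=O)[C:4]([O:3][C:6](=O)O)=[CH2:8]>>NC(=O)[C:4](=[O:3])[CH2:8][C:6](=O)O`. Sorted by what happens to the bonds, this step stands with steps that start from one molecule, from a public data set, recomputed alike, in which likewise a carbon-carbon bond forms, a carbon-oxygen bond breaks, a carbon-oxygen single bond becomes a double bond and a carbon-carbon double bond becomes a single bond. For the class it counts which bonds change and which of them share an atom, nothing else in the molecule; no member has more than 10 non-hydrogen atoms. What sits on C4? An amide group, the oxygen O3, and a double bond to C8. And on C8? Two hydrogens: it is the methylene end of that double bond. O3 is a bridge: it joins C4 to C6, and C6 carries a doubly bonded oxygen and a hydroxyl group. You are looking at one neutral open-chain molecule. Which atom changes partners? C6 does: you watch it leave O3 and attach to C8, the other end of the double bond. C6-O3 breaks and C8-C6 forms. In the same step C4-O3 rises to a double bond, and C8-C4 drops to a single bond. Which atoms take part? C4, O3, C6 and C8: at the saddle point these reacting atoms form a ring of four atoms. What is new in the product? A ketone at C4, beside the amide group, and a carboxylic acid at C6, the two joined through C8, now a methylene link. Counted from the minimum at the reactant end of the path: electronic energies, gas phase, geometries from B3LYP-D3(BJ)/def2-SVP throughout. This step's barrier is 55.7 kcal/mol at B3LYP-D3(BJ)/def2-SVP and 56.1 kcal/mol at ωB97M-V/def2-TZVP: it moves by +0.4 kcal/mol. Of its class 82 steps are computed alike: for them that move has a median of +1.4 kcal/mol, and eight of ten lie between -0.2 kcal/mol and +2.8 kcal/mol: this step lies inside that span. The class moves by +1.4 kcal/mol in the median, by less than its allowance; on a single step the median may help or not; for a next step computed alike expect the barrier at ωB97M-V/def2-TZVP within 1.6 kcal/mol of its barrier at B3LYP-D3(BJ)/def2-SVP plus the class's median: eight of ten or more of the counted steps lay inside. Taken as it is, this step's barrier at B3LYP-D3(BJ)/def2-SVP misses the one at ωB97M-V/def2-TZVP by 0.4 kcal/mol; the class's median added gives a sum of 57.1 kcal/mol, 1.0 kcal/mol away: within the allowance; here the barrier at B3LYP-D3(BJ)/def2-SVP taken as it is lies nearer than the sum. This step belongs to the 82 steps counted.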